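The ring of reacting atoms at the saddle point has six members, and the step it belongs to is `c1csc(/[CH:8]=[CH:3]/[CH:5]=[CH2:7])c1.N#C[C:4]#[CH:1]>>N#C[C:4]1=[CH:1][C@@H:8](c2cccs2)[CH:3]=[CH:5][CH2:7]1`. C8, C3, C5 and C7 come from the open chain of `C=C/C=C/c1cccs1`; C1 and C4 come from `C#CC#N`.

Which bonds does the drawing ask for? C7-C4 forms at one end of the chain and C8-C1 forms at the other, and these two new bonds close the six-membered ring of `N#C[C:4]1=[CH:1][C@@H:8](c2cccs2)[CH:3]=[CH:5][CH2:7]1`. Within the chain, C7-C5 drops to a single bond, C3-C8 drops to a single bond, and C5-C3 rises to a double bond. C4-C1 is drawn triple on the left and double on the right. In the product, C8 carries the thiophene ring and C4 carries the cyano group. The step drawn here, read from left to right, is a Diels-Alder reaction with an alkyne as the dienophile.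

Where do the geometries come from? The saddle point and the minima on both sides were optimised at B3LYP-D3(BJ)/def2-SVP in the gas phase, and every other level here is a single point on those geometries. Two questions stand open. How high is the barrier at the geometry's own level, and how far does the number differ at the other levels?

For all that comes, energies are given in electronic energy at B3LYP-D3(BJ)/def2-SVP in the gas phase and a barrier is counted from the separated molecules, unless something else is named. The step has a barrier of 14.3 kcal/mol at B3LYP-D3(BJ)/def2-SVP in the gas phase, in electronic energy, above the separated molecules.

What do the single points give? They come in the order of their names, one functional after another, with the basis set changing at the end. The calculation assigns the step a barrier of 22.9 kcal/mol at B3LYP/def2-SVP//B3LYP-D3(BJ)/def2-SVP in the gas phase, in electronic energy, above the separated molecules. The second single point brings a barrier of 12.2 kcal/mol at PBE0-D3(BJ)/def2-SVP//B3LYP-D3(BJ)/def2-SVP in the gas phase, in electronic energy, above the separated molecules. The third brings a barrier of 13.6 kcal/mol at PBE0-D3(BJ)/def2-TZVP//B3LYP-D3(BJ)/def2-SVP in the gas phase, in electronic energy, above the separated molecules.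

And the energy of the whole step, from the two partners to the ring? The geometry's own level has a reaction energy of -60.5 kcal/mol at B3LYP-D3(BJ)/def2-SVP in the gas phase, in electronic energy, between the separate, relaxed molecules of the two sides. In the order used for the barriers, the single points begin with a reaction energy of -52.3 kcal/mol at B3LYP/def2-SVP//B3LYP-D3(BJ)/def2-SVP in the gas phase, in electronic energy, between the separate, relaxed molecules of the two sides. Then comes a reaction energy of -71.3 kcal/mol at PBE0-D3(BJ)/def2-SVP//B3LYP-D3(BJ)/def2-SVP in the gas phase, in electronic energy, between the separate, relaxed molecules of the two sides. The third entry is a reaction energy of -66.0 kcal/mol at PBE0-D3(BJ)/def2-TZVP//B3LYP-D3(BJ)/def2-SVP in the gas phase, in electronic energy, between the separate, relaxed molecules of the two sides.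

How far does each single point stand from the geometry's own level for the barrier? In electronic energy in the gas phase, the change from B3LYP-D3(BJ)/def2-SVP to B3LYP/def2-SVP//B3LYP-D3(BJ)/def2-SVP raises the barrier, counted from the separated molecules, by 8.6 kcal/mol. For the second single point, in electronic energy in the gas phase, the change from B3LYP-D3(BJ)/def2-SVP to PBE0-D3(BJ)/def2-SVP//B3LYP-D3(BJ)/def2-SVP lowers the barrier, counted from the separated molecules, by 2.1 kcal/mol. For the third, in electronic energy in the gas phase, the change from B3LYP-D3(BJ)/def2-SVP to PBE0-D3(BJ)/def2-TZVP//B3LYP-D3(BJ)/def2-SVP moves the barrier, counted from the separated molecules, by 0.7 kcal/mol: the two values count as about the same.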